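`C[C:9](=O)[OH:4].C=[CH:1]C`

The ring of four reacting atoms at the saddle point, made up of C1, C9, O4 and H1, belongs to the step `C[C:9](=O)[OH:4].C=[CH:1]C>>C=[C:1](C)[C:9](C)=O.[OH2:4]`. What changes in this step is this: a carbon-carbon bond forms, a hydrogen-oxygen bond forms, a carbon-hydrogen bond breaks and a carbon-oxygen bond breaks; the class of this step holds steps that start from two molecules, taken from a public data set and computed anew, that share one pattern of such changes with it. The class takes in which changing bonds share an atom and leaves out all else in a structure; in size the members go up to 10 non-hydrogen atoms.

One molecule, `C[C:9](=O)[OH:4]`, is acetic acid. Its reacting carbon, C9, is the carbonyl carbon: it carries a methyl group and a doubly bonded oxygen, and a single bond joins it to the hydroxyl oxygen O4, which bears one hydrogen of its own. The other molecule, `C=[CH:1]C`, is propene. Its reacting carbon, C1, is the inner carbon of the double bond: it carries a methyl group, the methylene end of that double bond and the hydrogen H1. C9 bears two oxygen atoms and C1 bears none. Neither molecule contains a ring, and neither has a formal charge. At the propene carbon, C9-C1 forms and C1-H1 breaks; at the acid, C9-O4 breaks and O4-H1 forms. The new carbon-carbon bond gives the ketone `C=[C:1](C)[C:9](C)=O`, in which C1 bears the carbonyl carbon C9 in place of H1, and C9 bears C1 in place of O4. The new bond between O4 and H1 gives water, `O`.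

One level throughout, B3LYP-D3(BJ)/def2-SVP, geometries and harmonic frequencies included; 298.15 K, ideal gases at 1 atm each; in this class two molecules meet at the saddle point; each barrier is taken from the separated molecules. Zero-point energy, thermal enthalpy and entropy all change on the way up; the first two changes, and minus the temperature times the third, make the electronic barrier a free energy of activation. This step's barrier is 68.6 kcal/mol in electronic energy and 78.1 kcal/mol in free energy: a correction of +9.5 kcal/mol. By itself the entropy term is +12.5 kcal/mol: two molecules that moved freely are one unit at the saddle point, and that motion is now vibration. 71 steps counted for the class: a median correction of +8.2 kcal/mol, four in five between +6.4 kcal/mol and +9.4 kcal/mol; this step's correction lies over that range. With 8.2 kcal/mol added, the electronic barrier met the barrier in free energy within 1.8 kcal/mol in at least four of five counted steps; the same serves for a further step of the class. This step's own sum, 76.8 kcal/mol, misses the computed 78.1 kcal/mol by 1.3 kcal/mol: inside the margin; the margin is the longer of that range's two sides from the median, so a step beyond the end nearer the median can still lie inside it.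

How often such an estimate holds was counted on some computed cases of the class; for further cases it may hold less often.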